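`CC(C)/[CH:7]=[S+:8]/[O-:6].Fc1c(F)c(F)c([C:9]#[CH:1])c(F)c1F>>CC(C)[C@H:7]1[S:8][O:6][CH:1]=[C:9]1c1c(F)c(F)c(F)c(F)c1F`

`CC(C)/[CH:7]=[S+:8]/[O-:6].CC(C)(C)[C:9]#[CH:1]>>CC(C)[C@H:7]1[S:8][O:6][CH:1]=[C:9]1C(C)(C)C`

As drawn, from left to right, either reaction is a 1,3-dipolar cycloaddition of a sulfine (a thiocarbonyl oxide) to an alkyne.

The single change between the two structures is the group on C9: a pentafluorophenyl group in the pentafluorophenyl member, a tert-butyl group in the tert-butyl member. The pentafluorophenyl group is a benzene ring with fluorine on five of its carbons, bonded to C9 through the sixth. The tert-butyl group is a carbon that carries three methyl groups and is bonded to C9. Both members share the same sulfine: C7 carries an isopropyl group and one hydrogen and is double-bonded to S8, which bears a formal positive charge, while O6, bonded to S8, bears a formal negative charge. The other partner in each member is a terminal alkyne, with C9 triple-bonded to C1 and one hydrogen on C1. Two bonds form in both members: C7-C9 and O6-C1. No bond is drawn as broken; C7-S8 drops to a single bond, and C9-C1 becomes a double bond. The varied group stands on C9, one end of the new C7-C9 bond. Each product holds a five-membered ring of C7, S8, O6, C1 and C9, with no formal charges. C1 retains its hydrogen, C9 retains the varied group, and C7 is a stereocentre, drawn with the same configuration in both products.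

Either member's barrier starts from the separated molecules; one set of geometries, from B3LYP-D3(BJ)/def2-SVP, serves both levels; all barriers here are electronic energies in the gas phase; two barriers that lie 1.0 kcal/mol or less apart count as too close to call.

At B3LYP-D3(BJ)/def2-SVP one finds a barrier of 7.5 kcal/mol for the pentafluorophenyl member and of 14.9 kcal/mol for the tert-butyl member: the pentafluorophenyl member has the lower barrier, by 7.4 kcal/mol.

For the pentafluorophenyl member the barrier at ωB97M-V/def2-TZVP is 19.7 kcal/mol, for the tert-butyl member it is 25.9 kcal/mol: the pentafluorophenyl member has the lower barrier, by 6.2 kcal/mol.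

The barriers move by +12.2 kcal/mol for the pentafluorophenyl member and by +11.0 kcal/mol for the tert-butyl member between B3LYP-D3(BJ)/def2-SVP and ωB97M-V/def2-TZVP; the tert-butyl member's barrier less the pentafluorophenyl member's makes a gap of +7.4 kcal/mol before the change and of +6.2 kcal/mol after, a move of 1.2 kcal/mol.

Taking the counted pairs of the class together, 562 pairs of 457 reactions, a barrier's move has a median size of 10.3 kcal/mol, a gap's move one of 0.5 kcal/mol, and eight of ten gaps move by no more than 1.1 kcal/mol; the order that is called at B3LYP-D3(BJ)/def2-SVP, in 276 pairs, stands at ωB97M-V/def2-TZVP in 214, is turned round in none and is too close to call in 62; this pair is one of those counted.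

Turning to a further pair of the class, the gap at B3LYP-D3(BJ)/def2-SVP stands for the gap at ωB97M-V/def2-TZVP, give or take 1.1 kcal/mol in eight cases of ten; a barrier by itself moves by 10.3 kcal/mol in the median, at least twice as far as a gap (0.5 kcal/mol); how true either level is lies outside these numbers.

This pair's gap moves by 1.2 kcal/mol, beyond the allowance of 1.1 kcal/mol; and the order stands: the lower barrier is the pentafluorophenyl member's at B3LYP-D3(BJ)/def2-SVP and at ωB97M-V/def2-TZVP.

How often such an estimate holds was counted on some computed cases of the class; for further cases it may hold less often.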